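What exactly happens, bond by bond, when these two molecules react?

Let us begin at the reactant end of the path, with the structures as drawn, and read them slowly: `O=C1CC[N+:3](=[CH2:7])[N-:5]1.Clc1cccc([C:4]#[CH:8])c1>>O=C1CC[N:3]2[CH2:7][CH:8]=[C:4](c3cccc(Cl)c3)[N:5]12`.

As drawn, from left to right, this step is a 1,3-dipolar cycloaddition of an azomethine imine to an alkyne.

Take the left-hand molecule. It is a five-membered ring built from a carbonyl carbon, two methylene carbons and two nitrogens bonded to each other. N3 carries the positive formal charge and a double bond to the outer methylene carbon C7. N5 carries the negative formal charge and is bonded to the carbonyl carbon.

Now the right-hand molecule. It has a carbon-carbon triple bond between C4 and C8. C8 is the terminal carbon and holds a hydrogen; C4 holds the aromatic ring with its chlorine substituent.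

Comparing the two sides of the arrow, the labels tell us which bonds change. C7-C8 forms and N5-C4 forms. C7-N3 drops to a single bond and C8-C4 drops to a double bond. The formal charges on N3 and N5 are gone on the right. A new ring has closed through N3, C7, C8, C4 and N5.

We will take the open questions as the path reaches them. Two conventions come in here. For the energies, what follows is electronic energy at B3LYP-D3(BJ)/def2-SVP in the gas phase, with each barrier counted from the complex of the two partners, wherever nothing else is named. For the bonds, by bond order is meant the Wiberg bond order in the IAO basis, by charge the IAO charge.

Keep your eye on two pairs of atoms, C7 with C8 and N5 with C4. Once 1% of the stretch of the path in which the bonds change lies behind, the electronic energy at B3LYP-D3(BJ)/def2-SVP in the gas phase has come to 8.3 kcal/mol above the complex of the two partners; C7-C8 measures 2.62 Å (bond order 0.07), N5-C4 measures 2.75 Å (0.04).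

Now, where along this stretch does the transition state lie? The transition state comes at 29% of the stretch of the path in which the bonds change. Is it early or late? Early or late is judged here by the bond orders: on average the two forming bonds have come 26% of their way at the transition state (early under 40%, late over 60%), which makes it early; the place on the way, in per cent of the stretch, is a second measure.

And how high is it? The calculation finds a 14.2 kcal/mol barrier at B3LYP-D3(BJ)/def2-SVP in the gas phase, in electronic energy, above the complex of the two partners. Right beside it stands a 17.4 kcal/mol barrier at ωB97M-V/def2-TZVP//B3LYP-D3(BJ)/def2-SVP in the gas phase, in electronic energy, above the complex of the two partners.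

Next, do C7-C8 and N5-C4 change together, or one after the other? Along the path C7-C8 changes before N5-C4. A place on the path can be put on each of the two: C7-C8 is half changed at 35% of the stretch of the path in which the bonds change, and N5-C4 is half changed at 68% of that stretch. The path has a single stage.

Look once more at C7-C8 and N5-C4. Once 97% of the stretch of the path in which the bonds change lies behind, the electronic energy at B3LYP-D3(BJ)/def2-SVP in the gas phase has come to 30.7 kcal/mol below the complex of the two partners; C7-C8 measures 1.53 Å (bond order 1.00), N5-C4 measures 1.53 Å (0.95). At 97% of that stretch the path is not yet at its end: the energy there lies 18.3 kcal/mol above the minimum at the product end of the path. In the calculation the step as a whole carries a -49.0 kcal/mol reaction energy at B3LYP-D3(BJ)/def2-SVP in the gas phase, in electronic energy, between the minima at the two ends of the path.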